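In `F[C:5](=[CH2:1])[CH:2]=[O:6].CCO[CH:8]=[CH2:7]>>CCO[C@@H:8]1[CH2:1][C:5](F)=[CH:2][O:6][CH2:7]1`, the bonds to be made are C1-C8 and O6-C7, and the double bonds to be given up lie at C1-C5, C2-O6 and C8-C7. The step drawn here, read from left to right, is a hetero-Diels-Alder reaction of a heterodiene with an alkene. The heterodiene is `F[C:5](=[CH2:1])[CH:2]=[O:6]`, an unsaturated aldehyde whose chain of four reacting atoms runs O6, C2, C5, C1. O6 is the carbonyl oxygen, and C2, the carbonyl carbon, carries one hydrogen. C5 carries a fluorine atom and is joined by a single bond to C2 and by a double bond to C1, a methylene end with two hydrogens. The alkene is `CCO[CH:8]=[CH2:7]`, ethyl vinyl ether. Its C8 carries one hydrogen and the ethoxy group, attached through that group's oxygen, and its C7 is a methylene end with two hydrogens. The fluorine on C5 and the ethoxy group on C8 are the only substituents other than hydrogen on the reacting carbons. The pairing joins the methylene end of the heterodiene to the ethoxy-bearing carbon of the alkene, and the carbonyl oxygen to the methylene end of the alkene. C5-C2 rises to a double bond. At the saddle point the reacting atoms form a ring of six atoms, in the exo arrangement. The product `CCO[C@H:8]1[CH2:7][O:6][CH:2]=[C:5](F)[CH2:1]1` is a dihydropyran with a new ring of six atoms: O6 is now the ring oxygen, C5 keeps its fluorine on the ring double bond, C2 keeps its hydrogen, C8 bears the ethoxy group at a stereocentre as drawn, and C1 and C7 are ring methylene groups. Both barriers are electronic energies in the gas phase, counted from the separated molecules, on geometries from B3LYP-D3(BJ)/def2-SVP. This step's barrier reads 34.7 kcal/mol at B3LYP/def2-SVP and 26.8 kcal/mol at B3LYP-D3(BJ)/def2-SVP, a move by -7.9 kcal/mol. Over 153 steps of the class, computed alike, that change has a median of -7.4 kcal/mol; its middle eight tenths run from -8.5 kcal/mol to -6.5 kcal/mol: this step lies inside that span. The barrier at B3LYP/def2-SVP with the class's median added came within 1.1 kcal/mol of the barrier at B3LYP-D3(BJ)/def2-SVP in eight of ten or more of these steps: allow for as much on a next step of the class. On this step itself 34.7 kcal/mol with the median added gives 27.3 kcal/mol, 0.5 kcal/mol from the 26.8 kcal/mol at B3LYP-D3(BJ)/def2-SVP: within that allowance; with nothing added the two barriers lie 7.9 kcal/mol apart; this step is itself among the 153 steps counted.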